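`[H]/N=C1/C[C@@:1]2(C)[CH-:4][N@@H+:6]12` is the starting structure of the first reaction, and `[H]/[N:2]=[C:5](\C=C)[C:12](O)=[C:10](N)[NH2:8]` is the starting structure of the second reaction. The two share no atom and no ring, and each is read on its own before the two are placed side by side.

The first molecule is a bicycle. Two rings, one of three atoms and one of four, are fused along a carbon-nitrogen bond. The small ring is made of C1, C4 and N6. C1 carries no hydrogen and bears a methyl group. C4 bears one hydrogen and is drawn with a formal negative charge. N6 bears one hydrogen and is drawn with a formal positive charge. The other ring runs from N6 to an unlabelled carbon, on to a methylene group, and back to C1. The unlabelled carbon holds an exocyclic imine group, a carbon-nitrogen double bond whose nitrogen carries a hydrogen. N6 has four partners: C1, C4, the imine carbon and its own hydrogen.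

The product is `[H]/N=C1/C[C:1](C)=[CH:4][NH:6]1`. N6-C1 breaks, and it is the one bond of the molecule that does. It is the bond that the two rings share, and its loss merges them into a single ring of five atoms. C1-C4 rises to a double bond, and both formal charges are gone from the drawing. The methyl group, the methylene group, the exocyclic imine and every hydrogen stay where they were. Nothing is added and nothing leaves. New at the end is a carbon-carbon double bond within the ring, next to an uncharged nitrogen.

The second molecule is an open chain, with no ring and no formal charge. Its backbone runs N2, C5, C12, C10, N8. N2 is an imine nitrogen, doubly bonded to C5 and carrying one hydrogen. C5 also bears a vinyl group. C12 bears a hydroxyl group and is doubly bonded to C10. C10 bears two amino groups, an unlabelled one and N8, and H8 is one of the two hydrogens on N8.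

The product is `[H]/[N:8]=[C:10](N)/[C:12](O)=[C:5](/C=C)[NH2:2]`. N8-H8 breaks and N2-H8 forms: the hydrogen goes from one end of the five-atom backbone to the other. With H8 counted in, the reacting atoms form a ring of six at the saddle point. The double bonds shift along the chain: C10-N8 rises to a double bond, C12-C10 drops to a single bond, C12-C5 rises to a double bond, and C5-N2 drops to a single bond. N2 is now an amino nitrogen with two hydrogens, and N8 is an imine nitrogen with one. The vinyl group, the hydroxyl group and the unlabelled amino group are carried through unchanged. The product holds the same kinds of group as the reactant, an imine, two amino groups, a hydroxyl group on a carbon-carbon double bond and a vinyl group, arranged differently along the chain.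

Both molecules hold an imine nitrogen with a hydrogen on it, and in both a carbon-carbon double bond stands in the product where a single bond stood in the reactant. They part in much else. One is bicyclic and drawn with separated formal charges, the other is acyclic and uncharged. One gives up a bond between two heavy atoms and makes none, the other trades one nitrogen-hydrogen bond for another. One changes its count of rings, the other has no ring at either end. The comparison is one of two cases that differ in several respects at once. Read off the drawings, one or more of the bonds that form or break in the second reaction end at a hydrogen atom, in the first reaction none does; both start from one molecule and end as one.

Each barrier is counted from the minimum at the reactant end of the path; all stand at ωB97M-V/def2-TZVP on geometries from B3LYP-D3(BJ)/def2-SVP in the gas phase. A frequency calculation at B3LYP-D3(BJ)/def2-SVP gives the zero-point and thermal terms; the temperature is 298.15 K. The first reaction's barrier in kcal/mol: electronic energy 7.0; with zero-point energy 6.3; enthalpy 6.2; free energy (harmonic, 1 atm) 6.2; free energy (low modes after Grimme, 1 M) 6.3. For the second reaction, in kcal/mol: 5.7 in electronic energy, 2.7 with zero-point energy, 2.5 as an enthalpy, 2.9 as a free energy (harmonic, 1 atm), 2.9 as a free energy (low modes after Grimme, 1 M). A move of the standard state from 1 atm to 1 M changes neither free-energy barrier: one species goes in and one saddle point comes out in each reaction. The low modes' treatment after Grimme moves the first reaction's barrier by +0.1 and the second's by 0.0 kcal/mol in the last step, apart from the standard state.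

For the ring opening placed beside the hydrogen shift, the first reaction's barrier is the higher in both: by 1.3 kcal/mol in electronic energy and by 3.4 kcal/mol in free energy (low modes after Grimme, 1 M), a gap wider by 2.1 kcal/mol. The changing bonds of the bicycle close a ring of three atoms, and a family of computed reactions has the same shape: -0.7 kcal/mol is the first reaction's zero-point step; the 665 reactions from one molecule with no hydrogen among the atoms whose bonds form or break, whose changing bonds close a ring of three, have a median of -1.8, with the first tenth at -2.6 and the last at -1.0 kcal/mol: it lies above the last. Hydrogen transfers from nitrogen to nitrogen form a computed family of their own, and the second reaction's zero-point step, -3.0 kcal/mol, lies between the first and the last tenth of the 276 reactions from one molecule, where a hydrogen goes from nitrogen to nitrogen: median -3.5, first and last tenth -4.4 and -2.5 kcal/mol. In the pair of bicycle and open chain, adding zero-point energy moves the second reaction's barrier by -3.0 and the first reaction's by -0.7 kcal/mol: the second reaction's step is the lower by 2.3 kcal/mol. Counting the bonds to hydrogen off the drawings gives eight in the bicycle and nine in the chain, and the first reaction has eight modes above 2,500 cm-1 in the reactant and eight at the saddle point; the second has nine and eight; in both the first count equals the number of bonds to hydrogen atoms. N8-H8 is the bond to hydrogen that breaks in the second reaction, and the modes above 2,500 cm-1 move the first reaction's barrier by +0.1 and the second's by -4.5 kcal/mol: the second reaction's part is the lower by 4.6 kcal/mol; all other modes together move the first's by -0.8 and the second's by +1.5 kcal/mol. Ring opening and hydrogen shift stand among many computed pairs: as in 79 of 100 pairs of this kind, the reaction with a hydrogen among the atoms whose bonds form or break has the lower zero-point step. The modes above 2,500 cm-1 are the stretches of the bonds to hydrogen; in the second reaction the one such bond that breaks has no stretch of that kind at the saddle point: it has become the motion over the barrier, which carries no zero-point energy: so the second reaction's barrier with zero-point energy falls.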